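Two groups sit on the reacting atoms in `[CH:7]#[N+:2][O-:8].COC(=O)[C:5]#[N:4]>>COC(=O)[c:5]1[o:8][n:2][cH:7][n:4]1`: one hydrogen on C7 and a methyl ester on C5. The step drawn here, read from left to right, is a 1,3-dipolar cycloaddition of a nitrile oxide to a nitrile. The nitrile oxide `[CH:7]#[N+:2][O-:8]` is a chain of three heavy atoms, C7, N2 and O8. C7 is its carbon end and bears the hydrogen; N2 in the middle has a formal positive charge, O8 at the other end has a formal negative charge, and C7-N2 is drawn as a triple bond. The nitrile `COC(=O)[C:5]#[N:4]` is methyl cyanoformate. Its cyano group consists of C5 and N4, joined by a triple bond. C5 is attached directly to the carbonyl carbon of the ester, whose carbonyl oxygen and methoxy group stand outside the reacting atoms. N4 is the terminal atom of the cyano group and bears no substituent. Two bonds form, and the drawing pairs the ends in one sense: C7-N4 joins the carbon end of the nitrile oxide to the nitrogen of the cyano group, and O8-C5 joins its oxygen end to the cyano carbon, the atom that bears the ester. No bond breaks. At the saddle point the reacting atoms C7, N2, O8, C5 and N4 form a ring of five atoms. In a Kekulé drawing of the product, C7-N2 and N4-C5 are double bonds where the reactants show triple bonds, while N2-O8 is drawn single on both sides. The ester group is drawn alike on both sides. The product `COC(=O)[c:5]1[n:4][cH:7][n:2][o:8]1` carries a new five-membered ring, with a hydrogen on C7, the ester on C5 and no formal charges. Counted from the separated molecules: electronic energies, gas phase, geometries from B3LYP-D3(BJ)/def2-SVP throughout. This step's barrier is 10.4 kcal/mol at B3LYP-D3(BJ)/def2-SVP and 14.3 kcal/mol at ωB97M-V/def2-TZVP: it moves by +3.9 kcal/mol. Its class, 56 steps computed alike, has a median of +3.8 kcal/mol for that change, with eight of ten from +3.1 kcal/mol to +4.5 kcal/mol: this step lies inside that span. Add the class's median to a barrier at B3LYP-D3(BJ)/def2-SVP: in eight of ten or more of these steps the sum lay within 0.7 kcal/mol of the barrier at ωB97M-V/def2-TZVP; on a next step of the class allow for as much. For this step the sum is 14.2 kcal/mol and the barrier at ωB97M-V/def2-TZVP 14.3 kcal/mol: 0.1 kcal/mol apart, within the allowance; without the median added the miss is 3.9 kcal/mol; this step is itself among the 56 steps counted.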